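`c1ccc(O[C@@H:6]([CH2:1][CH:4]=[CH2:3])[CH:5]=[CH2:8])cc1>>c1ccc(O/[CH:6]=[CH:5]\[CH2:8][CH2:3][CH:4]=[CH2:1])cc1`

`OC[C@H:6]([CH2:1][CH:4]=[CH2:3])[CH:5]=[CH2:8]>>OC/[CH:6]=[CH:5]\[CH2:8][CH2:3][CH:4]=[CH2:1]`

Read from left to right, both reactions drawn here are of one class: each is a Cope rearrangement.

What stays the same in the phenoxy member and the hydroxymethyl member is the reacting skeleton: an open chain of six carbon atoms, running C3, C4, C1, C6, C5, C8, with a double bond at each end, C3-C4 and C5-C8. C6 is the branching carbon of this chain: it carries a hydrogen and the one group that varies. In both reactions C3-C8 forms between the two methylene ends of the chain, and C1-C6 breaks at its centre. In the same step C3-C4 and C5-C8 each drop to a single bond, while C4-C1 and C6-C5 each rise to a double bond. The varied group therefore stands directly on an atom that loses a bond. In the phenoxy member it is a phenoxy group, joined to C6 through its oxygen, and the reactant is an ether. In the hydroxymethyl member it is a hydroxymethyl group, joined to C6 through its carbon, and the reactant is an alcohol. Each product is again an open chain, with C4-C1 as its terminal double bond and C6-C5 as an internal one, drawn cis, the group on C6 and C8 on the same side.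

No lower barrier is named where the two lie within 1.0 kcal/mol; the zero of both barriers is the reactant at its lowest located minimum; all barriers here come from one level, B3LYP-D3(BJ)/def2-SVP, in the gas phase; the geometries come from B3LYP-D3(BJ)/def2-SVP for both kinds of energy, the harmonic frequencies from the same level; 298.15 K and 1 atm, ideal gas, are the conditions of the free energies.

For the phenoxy member the barrier in electronic energy is 31.3 kcal/mol, for the hydroxymethyl member it is 33.6 kcal/mol: the two lie 2.3 kcal/mol apart, and the phenoxy member has the lower barrier.

In free energy the calculation gives 32.4 kcal/mol for the phenoxy member and 34.0 kcal/mol for the hydroxymethyl member; between the two lies a gap of 1.6 kcal/mol, the phenoxy member being the lower.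

The barriers move by +1.1 kcal/mol for the phenoxy member and by +0.4 kcal/mol for the hydroxymethyl member between electronic energy and free energy; the gap between the two, counted as the hydroxymethyl member's barrier less the phenoxy member's, changes from +2.3 kcal/mol to +1.6 kcal/mol, by 0.7 kcal/mol.

Over 249 counted pairs, made of 192 reactions of this class, a gap moves by 0.4 kcal/mol in the median where a barrier moves by 0.7 kcal/mol (sizes alone), and by 0.7 kcal/mol or less in eight pairs of ten; the order that is called in electronic energy, in 150 pairs, stands in free energy in 139, is turned round in none and is too close to call in 11; this pair is among those counted.

If a further pair of this class is in question, what the gap is in electronic energy serves as the estimate in free energy, and 0.7 kcal/mol is what eight of ten keep within; a single barrier moves further, though by less than twice as much: 0.7 kcal/mol in the median against 0.4 kcal/mol; what is counted is how the change of the kind of energy carries through a pair, not the error of the harmonic treatment.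

With 0.7 kcal/mol, the move of this pair's gap lies within the 0.7 kcal/mol that eight of ten keep; the phenoxy member has the lower barrier in electronic energy and in free energy alike: the order holds.

How often such an estimate holds was counted on some computed cases of the class; for further cases it may hold less often.

Outside that comparison, on the same geometries, the more reliable ωB97M-V/def2-TZVP gives electronic barriers of 38.4 kcal/mol for the phenoxy member and 40.0 kcal/mol for the hydroxymethyl member.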